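`C[BH-:3](C)[N+:2](C(F)F)=[C:6](C)C>>C[B:3](C)[N:2](C(F)F)[CH:6](C)C`

`C[BH-:3](C)[N+:2](C(F)(F)F)=[C:6](C)C>>C[B:3](C)[N:2](C(F)(F)F)[CH:6](C)C`

Read from left to right, both reactions drawn here are of one class: each is a hydride shift from boron to carbon in the Lewis adduct of a borane and an imine.

Single change between the two structures: the group on N2. The difluoromethyl member has a carbon with two fluorines and one hydrogen there; the trifluoromethyl member has a carbon with three fluorines. Everything else in the two drawings is identical, so one description covers both.

Reactant as drawn: B3 holds two methyl groups, H3 and N2, and carries the formal negative charge. N2 carries the formal positive charge and has a double bond to C6, which holds two methyl groups.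

Bond changes: H3-C6 forms, B3-H3 breaks, and C6-N2 drops to a single bond. B3 and N2 stay joined on both sides of the arrow.

Where the changed group sits: on N2, the atom between B3 and C6. It is attached to neither of the two atoms that share H3 across the arrow, but N2 is next to both. The group's own bonds stay as they are in the drawing.

Products: neutral, with no formal charges left. B3 has three substituents, its two methyl groups and N2. C6 now holds the former H3, two methyl groups and N2, which makes an isopropyl group on N2. N2 has three single bonds: to B3, to C6 and to the fluorinated group.

Each structure is optimised at B3LYP-D3(BJ)/def2-SVP, and the harmonic frequencies are computed on it at the same level; for either member a barrier is the height above the reactant at its lowest located minimum; the level and the medium stay the same throughout: B3LYP-D3(BJ)/def2-SVP, in the gas phase; which barrier is the lower is said only for gaps over 1.0 kcal/mol; a free energy here means 298.15 K and an ideal gas at 1 atm for every molecule.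

For the difluoromethyl member the barrier in electronic energy is 20.7 kcal/mol, for the trifluoromethyl member it is 14.4 kcal/mol; between the two lies a gap of 6.3 kcal/mol, the trifluoromethyl member being the lower.

In free energy one finds a barrier of 20.9 kcal/mol for the difluoromethyl member and of 14.0 kcal/mol for the trifluoromethyl member; the trifluoromethyl member's is the lower by 6.9 kcal/mol.

The difluoromethyl member's barrier moves by +0.2 kcal/mol from electronic energy to free energy, the trifluoromethyl member's by -0.4 kcal/mol; with its sign, as the trifluoromethyl member's barrier less the difluoromethyl member's, the gap reads -6.3 kcal/mol and then -6.9 kcal/mol: a move of 0.6 kcal/mol.

For the 130 pairs counted in this class, which 95 reactions make up, the sizes of the moves have these medians: 0.8 kcal/mol for a barrier, 0.6 kcal/mol for a gap; for eight of ten gaps the move is 1.3 kcal/mol or less; counted over the 83 pairs whose gap is called in electronic energy: the same order in free energy in 74, the other order in none, too close to call in 9; the count takes in this pair too.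

With a further pair of the class in view, the gap in free energy is estimated as the gap in electronic energy, plus or minus 1.3 kcal/mol in eight cases of ten; a single barrier moves further, though by less than twice as much: 0.8 kcal/mol in the median against 0.6 kcal/mol; what is counted is what the change of the kind of energy does to a pair's gap, not the error of the harmonic treatment.

For this pair the gap's move is 0.6 kcal/mol: within the 1.3 kcal/mol that covers eight cases of ten; the order of the two holds, with the trifluoromethyl member the lower in electronic energy as in free energy.

How often such an estimate holds was counted on some computed cases of the class; for further cases it may hold less often.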